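`CC(=O)N(C)c1ccc(-[c:2]2[n:4][s:6][c:5](=O)[o:3]2)s1`

C2 carries a thiophene ring through a single bond, and C5 carries a carbonyl oxygen that has no label: `CC(=O)N(C)c1ccc(-[c:2]2[n:4][s:6][c:5](=O)[o:3]2)s1>>CC(=O)N(C)c1ccc([C:2]#[N+:4][S-:6])s1.O=[C:5]=[O:3]`. The step drawn here, read from left to right, is a loss of carbon dioxide from a 1,3,4-oxathiazol-2-one to a nitrile sulfide.

The left side is one molecule. Its five-membered ring runs C2, N4, S6, C5, O3 and back to C2, so C2 stands between N4 and O3, and C5 stands between S6 and O3. The thiophene sulfur has two ring carbons beside it: one holds C2, and the other holds an amide nitrogen that bears a methyl group and an acetyl group.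

The right side is two separate molecules. One is carbon dioxide, made up of C5, O3 and the carbonyl oxygen. The other is the nitrile sulfide, where the thiophene ring ends in an open chain of C2, N4 and S6, with a formal plus charge on N4 and a formal minus charge on S6.

Two bonds break: C2-O3 and S6-C5. No new bond joins two atoms that were apart on the left side. What the product side draws differently is the bond multiplicity: C2-N4 is drawn as a triple bond, and C5-O3 is drawn as a double bond. Counting neighbours on the product side, C2 has the thiophene carbon and N4, C5 has its two oxygens, O3 has C5 alone, and S6 has N4 alone. Neither C2 nor C5 carries a hydrogen on either side.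

Both levels are run on one set of geometries, from B3LYP-D3(BJ)/def2-SVP; the energies are electronic, in the gas phase; each reaction energy is taken between the separate, relaxed molecules of the two sides. This step's reaction energy is 13.1 kcal/mol at B3LYP-D3(BJ)/def2-SVP and 10.7 kcal/mol at B3LYP-D3(BJ)/def2-TZVP: the reaction energy shifts by -2.4 kcal/mol. Over 261 counted steps of this class, the same change of level shifts the reaction energy by -2.9 kcal/mol in the median, by -3.2 kcal/mol to -2.2 kcal/mol in eight of ten; this step is among those counted and lies inside that span. Given a further step of the class, the class's rule gives that step's reaction energy at B3LYP-D3(BJ)/def2-TZVP as the one at B3LYP-D3(BJ)/def2-SVP less 2.9 kcal/mol, with a margin of 0.7 kcal/mol, as far as that span reaches from the median; that margin is on the change of level alone. For this step the rule yields 13.1 kcal/mol less 2.9 kcal/mol, that is 10.2 kcal/mol; at B3LYP-D3(BJ)/def2-TZVP the calculation gives 10.7 kcal/mol, 0.5 kcal/mol away, inside the margin. On the same geometries the more reliable ωB97M-V/def2-TZVP gives this step a reaction energy of +21.4 kcal/mol.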